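Question: in the step `C[BH-:5](C)[O+:7]=[C:2](C)Cc1ccco1>>C[B:5](C)[O:7][C@@H:2](C)Cc1ccco1`, what are the two structures, and which bonds change between which named atoms? The step drawn here, read from left to right, is a hydride shift from boron to carbon in the Lewis adduct of a borane and a carbonyl compound. On the left, B5 carries two methyl groups and H5, and it is joined to O7; B5 bears a formal negative charge and O7 a formal positive charge, and the molecule as a whole is neutral. O7 is double-bonded to C2. C2 carries a methyl group and a methylene group, and that methylene group links it to a furan ring at the ring carbon next to the ring oxygen. The B5-H5 bond breaks and the H5-C2 bond forms. The C2-O7 bond drops to a single bond. On the right, both formal charges are gone: B5 has three bonds, and O7 is a two-coordinate oxygen that links B5 to C2. C2 now bears four different substituents, the former H5 among them, and it is drawn as a stereocentre with a defined configuration. Barriers are told in electronic energy, at B3LYP-D3(BJ)/def2-SVP; barriers are heights above the reactant at its lowest located minimum; every structure stays as optimised in the gas phase; a solvent model changes the energy alone. In the gas phase this step's barrier is 12.3 kcal/mol; in a conductor-like polarizable continuum model of toluene it is 13.2 kcal/mol, a shift of +0.9 kcal/mol with the change of medium. Across the 257 steps counted in this class, the median shift of the barrier is +1.5 kcal/mol; eight of ten lie between +1.1 kcal/mol and +1.9 kcal/mol; this step, itself counted, lies below that span. Where a further step of this class comes in, to get the barrier in the conductor-like model of toluene, add 1.5 kcal/mol to the one in the gas phase, the margin being 0.4 kcal/mol, the span's greatest distance from the median; that margin is on the change of medium alone. With this step's own numbers the rule reads 12.3 kcal/mol plus 1.5 kcal/mol, or 13.8 kcal/mol; the barrier computed in the conductor-like model of toluene is 13.2 kcal/mol; the two lie 0.6 kcal/mol apart, outside the margin; the barrier in the gas phase, left as it is, lies 0.9 kcal/mol from the value computed in the conductor-like model of toluene.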